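`[CH2:5]=[O+:8][O-:1].C[C:7](c1ccccc1)=[CH2:3]>>C[C:7]1(c2ccccc2)[CH2:5][O:8][O:1][CH2:3]1`

`[CH2:5]=[O+:8][O-:1].C[C:7](C(F)(F)F)=[CH2:3]>>C[C:7]1(C(F)(F)F)[CH2:5][O:8][O:1][CH2:3]1`

Taken from left to right as drawn, the one reaction is a 1,3-dipolar cycloaddition of a carbonyl oxide to an alkene and so is the other.

In both reactions the left-hand side holds the same carbonyl oxide, a three-atom chain in which C5 is double-bonded to O8, O8 bears a positive formal charge, and the terminal O1 bears a negative one. Its partner on that side is an alkene: C3 is a methylene end, double-bonded to C7, and C7 carries a methyl group and one other group. In the phenyl member that other group is a phenyl ring; in the trifluoromethyl member it is a trifluoromethyl group. This is the one group changed from one member to the other. The right-hand side of each reaction is a single neutral molecule with a five-membered ring, read round as C7, C5, O8, O1, C3. That side has two bonds that the left-hand side lacks: C5-C7 and O1-C3. C5-O8 drops to a single bond, C7-C3 drops to a single bond, and the formal charges on O8 and O1 are gone. C7 is an atom whose bonds change, and the changed group sits directly on it on each side: on the left on a carbon of the double bond, on the right on a ring carbon bonded to both C5 and C3.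

The reaction energies compared are electronic ones, from the single level B3LYP-D3(BJ)/def2-SVP; the structures of reactants and products were optimised once, in the gas phase, and both media use them; two reaction energies within 1.0 kcal/mol of each other are too close to call; otherwise the more negative one is named as the lower; one definition serves both members: right-hand side less left-hand side, taken between the separate, relaxed molecules of the two sides. The phenyl member has a reaction energy of -63.3 kcal/mol in the gas phase, the trifluoromethyl member one of -67.1 kcal/mol: the trifluoromethyl member is lower in reaction energy by 3.8 kcal/mol. Taken in a conductor-like polarizable continuum model of acetonitrile, the reaction energy is -58.5 kcal/mol in the phenyl member's case and -62.8 kcal/mol in the trifluoromethyl member's; the difference comes to 4.3 kcal/mol, and the lower value belongs to the trifluoromethyl member. The difference, the trifluoromethyl member's reaction energy less the phenyl member's, is what a formal exchange would cost or give: the trifluoromethyl member's reaction forwards together with the phenyl member's backwards. On going from the gas phase to the conductor-like model of acetonitrile the reaction energy of the phenyl member shifts by +4.8 kcal/mol, the one of the trifluoromethyl member by +4.3 kcal/mol; the difference was -3.8 kcal/mol and becomes -4.3 kcal/mol: a change of 0.5 kcal/mol. The count for this class covers 196 pairs built from 175 reactions: a pair's difference changes by a median of 0.6 kcal/mol, against 4.6 kcal/mol for a reaction energy alone, both as sizes; in eight pairs out of ten the change is 1.1 kcal/mol or less; of 136 pairs with a lower member in the gas phase, that member is still the lower in the conductor-like model of acetonitrile in 127, the other one in none, and the call is too close in 9; that count includes this pair. If the pair is a new one of this class, estimate the difference in the conductor-like model of acetonitrile by the one in the gas phase; eight times out of ten the two lie within 1.1 kcal/mol; of the 136 ranked pairs the ranking survives in 127; one reaction energy alone shifts by 4.6 kcal/mol in the median, at least double the 0.6 kcal/mol of a difference; the counts compare one setting with the other and give no verdict on the continuum model. For this pair the rule is off by 0.5 kcal/mol, a miss within the 1.1 kcal/mol that covers eight pairs in ten; and the trifluoromethyl member keeps the lower reaction energy from the gas phase to the conductor-like model of acetonitrile.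

How often such an estimate holds was counted on some computed cases of the class; for further cases it may hold less often.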